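What does the transition state of the step below look like, and what does it cost? Here is the step, as drawn: `O[C@@H]1[C@@](CC[C@]2([C@@H](CC[C@@H](C(C)C)[C@@H]21)C)[OH:3])(O)C.c1(N2CCCC2)cc[n+:1](cc1)[C:8](C(C)C)=O.C([O-:2])(C(C)C)=O>>O=[C:8]([O:3][C@@]12[C@@H]([C@@H]([C@](CC2)(C)O)O)[C@H](C(C)C)CC[C@H]1C)C(C)C.[OH:2]C(=O)C(C)C.c1[n:1]ccc(N2CCCC2)c1`

In kind, the step is an acyl transfer from an acyl pyridinium ion to an alcohol, with a carboxylate taking the proton.

What must change? O3-C8 forms and H3-O2 forms. C8-N1 breaks and O3-H3 breaks.

Now look at what surrounds these atoms. The substrate is built of two fused six-membered rings and carries two further hydroxyl groups, which stay as they are. O3 stands on a carbon at the ring fusion, and that carbon bears no hydrogen. C8 is the carbonyl carbon of the isobutyryl group, with an isopropyl group on it and N1 as its other neighbour. N1 carries the formal positive charge of its ring, and a pyrrolidine ring is bonded through its nitrogen at the position para to N1. O2 is an oxygen of the isobutyrate, which carries the formal negative charge.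

A note on terms: GFN2-xTB provided the Wiberg bond orders.

So you have two questions to put to the transition state. Where does H3 stand between O3 and O2? And at C8, which has changed further, O3-C8 or C8-N1?

Take the proton. The optimised structure shows an O3-H3 length of 1.47 Å at the saddle point and H3-O2 measuring 1.06 Å at the saddle point. For comparison, you have O3-H3 at 0.99 Å at the start of the path and H3-O2 measuring 0.98 Å at the path's product end. And the bond orders? You read a bond order of 0.17 for O3-H3 at the transition state and a bond order of 0.65 for H3-O2.

Now the acyl carbon. Here the calculation finds an O3-C8 separation of 1.90 Å at the saddle and C8-N1 measuring 1.52 Å in the transition structure. Set these beside O3-C8 of length 1.33 Å at the product end of the path and C8-N1 measuring 1.46 Å at the start of the path. What do the bond orders say? You get a bond order of 0.43 for O3-C8 in the transition state and a bond order of 0.83 for C8-N1.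

So what does this arrangement cost? For the energies, note that the zero is the reactant-side minimum, in gas-phase electronic energy; at the reactant end the molecules lie together as a single complex. The source of the coordinates and energies is OrbMol v2, a neural network potential. The potential stands in for ωB97M-V/def2-TZVPD. Each electronic energy holds a correction from a small network taught on like steps at the potential's target DFT level. The step has an activation barrier of 21.1 kcal/mol. And where do the products lie? The computation finds a -9.0 kcal/mol reaction energy, between the path's two minima, the products staying together as one complex. One conformer and arrangement of the partners was followed, and a lower one may exist. The electronic energies contain no zero-point energy, while a hydrogen moves in this step. A hydrogen bond that is not drawn joins a hydroxyl hydrogen that stays on its atom to a carbonyl oxygen at the transition state and at the end. At the end of this path the pyridine has left the carbon; a shallow tetrahedral adduct on the way is not ruled out at the reference level.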